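Student: What has to happen to the bonds in `c1ccc(OC[C:6]2([F:4])[N:2]=[N:3]2)cc1>>c1ccc(OC[C:6][F:4])cc1.[N:2]#[N:3]`, and how high is the barrier of that step?

Tutor: C6-N2 and C6-N3 are the two bonds that have to break, and no bond is drawn as forming. As drawn, from left to right, this step is a loss of dinitrogen from a diazirine to a carbene. Start with the reactant, `c1ccc(OC[C:6]2([F:4])[N:2]=[N:3]2)cc1`. Its three-membered ring is made of C6, N2 and N3. N2 and N3 are joined by a double bond, and each of them is also bonded to C6. C6 is the one carbon of the ring and carries two substituents outside it: F4 and a methylene carbon. That methylene carbon is joined to an oxygen, and the oxygen is joined to a phenyl ring. Neither nitrogen bears a substituent. With C6-N2 and C6-N3 broken, the ring is gone and two products stand on the right. One is `[N:2]#[N:3]`, in which N2 and N3 are joined to each other by a triple bond and to nothing else. The other is `c1ccc(OC[C:6][F:4])cc1`, in which C6 is the carbene carbon and bears two atoms, F4 and the methylene carbon.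

The two barriers told here count from the reactant at its lowest located minimum; in this class one molecule passes through the saddle point; all at B3LYP-D3(BJ)/def2-SVP, geometries and harmonic frequencies too, as an ideal gas at 298.15 K and 1 atm. To reach a free energy of activation the electronic barrier is corrected for zero-point energy, for thermal enthalpy and, through minus the temperature times its change, for entropy. This step's barrier: 36.7 kcal/mol in electronic energy, 33.8 kcal/mol in free energy; the correction is -2.9 kcal/mol. By itself the entropy term is -0.8 kcal/mol: on one molecule's way to the saddle point, translation and nearly all rotation stay as they were. A median correction of -2.3 kcal/mol comes from 106 counted steps of the class; the range -3.0 kcal/mol to -1.3 kcal/mol covers four of five; the step told here lies inside that range. An estimate for a further step of the class: its electronic barrier with 2.3 kcal/mol taken off, give or take 1.0 kcal/mol; at least four counted steps in five bear that out. Tried on this step: 36.7 kcal/mol with 2.3 kcal/mol taken off comes to 34.4 kcal/mol; the calculation gives 33.8 kcal/mol: 0.6 kcal/mol off, inside the margin.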